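Here is the reaction on the board: `CC[C:2](=[O:4])/[CH:9]=[C:3](/C)[O:5][C:7](=O)c1ccoc1>>CC/[C:2]([O:4][C:7](=O)c1ccoc1)=[CH:9]/[C:3](C)=[O:5]`. Start with the left-hand structure and read what sits on each reacting atom. C2 is a carbonyl carbon: it carries the ethyl group, a double bond to O4 and a single bond to C9. C9 bears one hydrogen and links C2 to C3. C3 carries a methyl group and O5, and a double bond joins it to C9. What hangs on O5? The carbonyl carbon C7, which has its own doubly bonded oxygen and carries a furan ring on its other side. So you are looking at a ketone at one end of a short carbon chain and an ester oxygen at the other end.

Now read the right-hand structure the same way. The ethyl group still stands on C2, and the methyl group still stands on C3. The furan ring and its carbonyl group are intact. What has changed? C7 is now bonded to O4, and O5 is a carbonyl oxygen on C3. The acyl group has passed from one oxygen to the other, across the chain O5, C3, C9, C2, O4.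

How many bonds must be made and broken outright? One of each: O4-C7 forms and O5-C7 breaks. And the chain between the two oxygens? There the double and single bonds trade places, so the ketone end of the left-hand structure becomes the ester end of the right-hand one, and the reverse. No bond to hydrogen changes, and the furan ring stays as drawn.

No structure was relaxed in a solvent: each number there rests on single points at the gas-phase geometries and is set against the gas phase; energies are electronic, at B3LYP-D3(BJ)/def2-SVP, the barrier counted from the minimum at the reactant end of the path; 0.5 kcal/mol or less counts as about the same. For this transfer of C7 from O5 to O4 the calculation finds a barrier of 16.4 kcal/mol in the gas phase. With the conductor-like model, acetonitrile raises the barrier by 0.6 kcal/mol; toluene raises it by 0.3 kcal/mol: the second counts as about the same as in the gas phase. With SMD, acetonitrile raises the barrier by 0.2 kcal/mol; toluene leaves it unchanged to the tenth of a kcal/mol: both count as about the same as in the gas phase. The conductor-like model and SMD lie within 0.5 kcal/mol of each other in the barrier, for each solvent. Charges are IAO charges. The labelled atoms are the carbonyl carbon C7, the two oxygens O4 and O5, and the three chain carbons C2, C9 and C3; at them O4-C7 forms, O5-C7 breaks, C2-C9 and C3-O5 each rise to a double bond, and O4-C2 and C9-C3 each drop to a single bond. At the transition state the labelled atoms bear 0.15 e more charge, signs aside, than at the reactant end of the path. Of every 100 steps computed alike whose labelled atoms bear over 0.10 e more charge, signs aside, at the transition state, acetonitrile in the conductor-like model lowers the barrier in 62, leaves it about the same in 21 and raises it in 17: this step is one of the 17 with the higher barrier; in SMD acetonitrile leaves this step's barrier about the same.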